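In `c1n[cH:6][n:7][n:5][cH:8]1.C1CC1[C:2]#[CH:3]>>c1n[cH:6][c:2](C2CC2)[cH:3][cH:8]1.[N:5]#[N:7]` the cyclopropyl group sits on C2 of the alkyne, and C3 at the other end carries a hydrogen. The six-membered ring on the left has three nitrogens. C6 carries a hydrogen and stands between N7 and an unlabelled ring nitrogen, while C8 carries a hydrogen and stands between N5 and an unlabelled ring carbon. N5 and N7 are bonded to each other.

Now the bookkeeping. C8-C3 forms and C6-C2 forms, so the carbon with the cyclopropyl group ends up bonded to C6. C8-N5 breaks, N7-C6 breaks, and the pair N5 and N7 leaves as dinitrogen. The new six-membered ring has one nitrogen and holds C2 and C3.

The step drawn here, read from left to right, is a Diels-Alder reaction of a triazine or pyridazine with an alkyne in which dinitrogen leaves in the same kinetic step. From the saddle point the path followed at this level leads down to the aromatic ring and dinitrogen and passes the bicyclic adduct's geometry without stopping at a minimum.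

The saddle point and the minima on both sides were optimised at B3LYP-D3(BJ)/def2-SVP, and every other level here is a single point on those geometries. What is the barrier, what is the reaction energy, and by how much does the barrier differ from one level to the next?

Read every energy as electronic energy at B3LYP-D3(BJ)/def2-SVP in the gas phase unless the sentence names something else, and every barrier as measured from the separated molecules. The climb to the saddle point comes out as a barrier in electronic energy above the separated molecules at B3LYP-D3(BJ)/def2-SVP in the gas phase that comes to 19.9 kcal/mol. The whole step, from the two starting molecules to the new ring and dinitrogen, carries a reaction energy in electronic energy between the separate, relaxed molecules of the two sides at B3LYP-D3(BJ)/def2-SVP in the gas phase that comes to -98.9 kcal/mol.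

Now the first set of single points. How high is the saddle point there? The climb now comes out as a barrier in electronic energy above the separated molecules at M06-2X/6-31G(d)//B3LYP-D3(BJ)/def2-SVP in the gas phase that comes to 20.5 kcal/mol. For the whole step, these single points give a reaction energy in electronic energy between the separate, relaxed molecules of the two sides at M06-2X/6-31G(d)//B3LYP-D3(BJ)/def2-SVP in the gas phase that comes to -100.6 kcal/mol. Going from B3LYP-D3(BJ)/def2-SVP to M06-2X/6-31G(d)//B3LYP-D3(BJ)/def2-SVP, in electronic energy in the gas phase, moves the barrier, counted from the separated molecules, by 0.6 kcal/mol, which counts as about the same.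

One set of single points remains. What happens to the same saddle point here? These single points put the climb at a barrier in electronic energy above the separated molecules at PBE0-D3(BJ)/def2-SVP//B3LYP-D3(BJ)/def2-SVP in the gas phase that comes to 16.6 kcal/mol. The whole step carries a reaction energy in electronic energy between the separate, relaxed molecules of the two sides at PBE0-D3(BJ)/def2-SVP//B3LYP-D3(BJ)/def2-SVP in the gas phase that comes to -100.6 kcal/mol. Going from B3LYP-D3(BJ)/def2-SVP to PBE0-D3(BJ)/def2-SVP//B3LYP-D3(BJ)/def2-SVP, in electronic energy in the gas phase, lowers the barrier, counted from the separated molecules, by 3.3 kcal/mol.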